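`C[S@:3](=[O:4])[S:1][CH2:6]c1ccc(Br)cc1`

Notes on this step. S3 carries a methyl group and a doubly bonded oxygen, O4, and its third bond goes to a second sulfur, S1. S1 is bonded to the benzylic carbon C6, which bears two hydrogens, H6 among them, and a para-bromophenyl ring. S3 is drawn as a stereocentre. The reaction as drawn: `C[S@:3](=[O:4])[S:1][CH2:6]c1ccc(Br)cc1>>C[S:3][OH:4].Brc1ccc([CH:6]=[S:1])cc1`. As drawn, from left to right, this step is a syn elimination of a thiosulfinate over five centres, giving a thiocarbonyl compound and a sulfenic acid. Reading the drawing, H6 moves from carbon to oxygen: H6-C6 breaks and H6-O4 forms. S1-S3 breaks as well, and that separates the molecule into two fragments. C6-S1 rises to a double bond, and S3-O4 drops to a single bond. C6 now bears one hydrogen beside its ring, and S1 has no other neighbour. O4 now bears the former H6 as a hydroxyl group on S3, and S3 holds only the methyl group and that oxygen. Electronic energies in the gas phase, barriers from the reactant at its lowest located minimum; both levels on geometries from B3LYP-D3(BJ)/def2-SVP. 15.2 kcal/mol at B3LYP-D3(BJ)/def2-SVP, 26.0 kcal/mol at ωB97M-V/def2-TZVP: this step's barrier moves by +10.8 kcal/mol between the two. In its class 96 steps are computed alike, median move +10.6 kcal/mol; between +9.5 kcal/mol and +11.8 kcal/mol fall eight of ten moves: this step lies inside that span. The ωB97M-V/def2-TZVP barrier of a next step computed alike is estimated from its B3LYP-D3(BJ)/def2-SVP barrier by adding the class's median, and 1.2 kcal/mol is the allowance: of the steps counted, eight of ten or more bear that out. With nothing added this step's barrier at B3LYP-D3(BJ)/def2-SVP lies 10.8 kcal/mol from the one at ωB97M-V/def2-TZVP; the class's median brings it to 25.8 kcal/mol, which is 0.2 kcal/mol off: within the allowance. This step is itself among the 96 steps counted.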